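`C[CH2:3][O:9][CH:7]=O`

You have to make one bond here, C7-H3, and break two, C3-H3 and C7-O9, in the step `C[CH2:3][O:9][CH:7]=O>>C[CH:3]=[O:9].O=[CH2:7]`. The class of this step gathers steps that start from one molecule, drawn from two public data sets and recomputed alike, in each of which, as here, a carbon-hydrogen bond forms, a carbon-hydrogen bond breaks, a carbon-oxygen bond breaks and a carbon-oxygen single bond becomes a double bond. In the steps of one class the same bonds change and the same ones share an atom; the members have at most 9 non-hydrogen atoms.

What are you looking at? The reactant is ethyl formate, an ester. Its ethyl end is a methyl carbon attached to C3, and C3 is a methylene carbon that bears H3, a second hydrogen and O9. O9 is the ester oxygen, the atom that links C3 to C7. And C7? That is the formyl carbon, with a hydrogen of its own and a doubly bonded oxygen that carries no label. Where does H3 go? It leaves C3 and ends up on C7, while O9 parts from C7 and stays on C3. At the saddle point, C3, H3, C7 and O9 form a ring of four atoms. What comes out? Two molecules. In acetaldehyde, C3-O9 rises to a double bond, and C3 bears the methyl group and one hydrogen beside O9. In formaldehyde, C7 bears the former H3, its own hydrogen and the unlabelled oxygen.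

On geometries from B3LYP-D3(BJ)/def2-SVP throughout: electronic energies in the gas phase, with barriers from the minimum at the reactant end of the path. Between M06-2X/def2-TZVP and ωB97M-V/def2-TZVP this step's barrier moves by -1.8 kcal/mol: from 78.0 kcal/mol to 76.2 kcal/mol. Among the 64 steps of its class computed alike the median move is -2.3 kcal/mol; between -2.9 kcal/mol and -1.5 kcal/mol lie eight of ten: this step lies inside that span. What carries over to a next step computed alike is the barrier at M06-2X/def2-TZVP plus the class's median, with an allowance of 0.8 kcal/mol, as an estimate of the barrier at ωB97M-V/def2-TZVP: in the class itself that held for eight of ten or more of the steps. Taken as it is, this step's barrier at M06-2X/def2-TZVP misses the one at ωB97M-V/def2-TZVP by 1.8 kcal/mol; the class's median added gives a sum of 75.7 kcal/mol, 0.5 kcal/mol away: within the allowance. The 64 steps counted include this step.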